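Look at the groups on and next to the reacting atoms in this drawing: `N#Cc1cccc(-c2cc[n:2][c:7]([N:3]=[N+:1]=[N-:4])c2)c1>>N#Cc1cccc(-c2cc[n:2]3[c:7](c2)[n:3][n:1][n:4]3)c1`. As drawn, from left to right, this step is an azide-tetrazole ring closure. What do you have on the left? You have a pyridine ring with its ring nitrogen N2 and, bonded to N2, the ring carbon C7, which carries the azide group through N3. Read along that chain from C7: N3, then the central N1 with its formal positive charge, then the terminal N4 with its formal negative charge. N2 carries no substituent and has only its two ring bonds. Across the pyridine ring from N2 sits a phenyl ring, and that phenyl ring bears a cyano group meta to the bond between the two rings. Which bond must form? N2-N4 forms, and you can see that it is the one new bond: the terminal nitrogen of the azide binds the ring nitrogen. What do you get on the right? You get a five-membered ring of N2, C7, N3, N1 and N4, fused to the six-membered ring through the shared atoms N2 and C7, and the formal charges of the azide are gone from the drawing. C7-N3, drawn single on the left, gains double-bond character in the new ring. N1-N4, drawn double on the left, is a bond of that ring on the right. Every barrier is taken from the reactant at its lowest located minimum; the geometries are those optimised in the gas phase, and a solvent model enters by single-point energies on them; every barrier here is an electronic energy at B3LYP-D3(BJ)/def2-SVP. From the gas phase to a conductor-like polarizable continuum model of toluene this step's barrier goes from 20.8 kcal/mol to 20.0 kcal/mol; that makes a shift of -0.8 kcal/mol. Looking at all 414 counted steps of this class, a median shift of -0.6 kcal/mol is found, and a span of -0.9 kcal/mol to -0.2 kcal/mol for eight of ten; this step, itself counted, lies within that span. When a further step of the class is taken up, take 0.6 kcal/mol off its barrier in the gas phase to estimate the one in the conductor-like model of toluene, plus or minus 0.4 kcal/mol (so far does the span reach from its median); the margin speaks of the shift alone and leaves open whether the continuum model is right; the margin of this class is larger than half of its median shift (0.4 kcal/mol against 0.6 kcal/mol): in eight of ten counted steps the barrier shifts the same way, by -0.9 kcal/mol at one end and -0.2 kcal/mol at the other. For the step at hand, 20.8 kcal/mol less 0.6 kcal/mol gives 20.2 kcal/mol; computed in the conductor-like model of toluene, the barrier is 20.0 kcal/mol, a distance of 0.2 kcal/mol, inside the margin; had nothing been taken off, 0.8 kcal/mol would lie between the two.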